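In `COC(=O)c1ccc([C@H:6]([CH3:3])[O:8][C:7](C)=[O:9])cc1>>COC(=O)c1ccc([CH:6]=[CH2:3])cc1.C[C:7](=[O:8])[OH:9]`, C6 carries a benzene ring with a methyl ester para to it, the acetate oxygen O8 and the methyl carbon C3. C3 holds H3 among its hydrogens, and the acetate's carbonyl oxygen O9 sits on C7, the same carbon that bears O8. H3-O9 forms, while H3-C3 and C6-O8 break. C3-C6 rises to a double bond, O8-C7 rises to a double bond and C7-O9 drops to a single bond. At the transition state the reacting atoms form a ring of six atoms.

As drawn, from left to right, this step is an ester pyrolysis (syn elimination of an acid from a carboxylic or carbonic ester).

From the structures the forecaster expected a single saddle with no intermediate, since a cyclic elimination should be concerted. The forecaster reasoned that H3-C3 would weaken first, as charge at C3 began to pair with a positive centre growing at C6. It reasoned that H3-O9 would become substantial only once O9 had swung in close. The forecaster judged the step endothermic, so the saddle should sit near the middle of the path. The forecaster reasoned that the aryl ring on C6 would bring the barrier down from that of a plain alkyl acetate, and that the para ester group would raise it back a little.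

Now to what the calculation did with this molecule. The level is B3LYP-D3(BJ)/def2-SVP in the gas phase and the energies are given in electronic energy, unless something else is named; a barrier is counted from the minimum at the reactant end of the path. Bond orders are Wiberg bond orders in the IAO basis and charges are IAO charges.

The path can now be followed from the reactant end. Watch C6-O8, H3-C3 and H3-O9: at 27% of the stretch of the path in which the bonds change the electronic energy at B3LYP-D3(BJ)/def2-SVP in the gas phase is 28.1 kcal/mol above the minimum at the reactant end of the path, with H3-O9 at 1.78 Å (bond order 0.06), H3-C3 at 1.10 Å (0.86), C6-O8 at 1.84 Å (0.67).

Where does the transition state lie? The transition state comes at 62% of the stretch of the path in which the bonds change. The blind forecast that the transition state would be central holds: the three forming and breaking bonds have made 51% of their change in bond order at the transition state, on average: by that measure (under 40% early, over 60% late) it is central; where it lies on the way, in per cent of the stretch, is another measure.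

The climb to the transition state comes out as a 47.2 kcal/mol barrier in electronic energy above the minimum at the reactant end of the path at ωB97M-V/def2-TZVP//B3LYP-D3(BJ)/def2-SVP in the gas phase. The path's own figure is a 41.3 kcal/mol barrier in electronic energy above the minimum at the reactant end of the path at B3LYP-D3(BJ)/def2-SVP in the gas phase. The blind forecast of 40.0 kcal/mol for the barrier in electronic energy above the minimum at the reactant end of the path at B3LYP-D3(BJ)/def2-SVP in the gas phase came out 1.3 kcal/mol too low, which counts as a hit.

Do the bonds change together or one after the other? C6-O8 is half changed at 52% of the stretch of the path in which the bonds change; H3-C3 is half changed at 63% of that stretch; and H3-O9 is half changed at 65% of that stretch. On the two bonds to H3, the blind forecast that H3-C3 would change before H3-O9 along the path stays open: the calculation does not settle it. As for the number of stages, the forecast that the path would run in one stage holds: the path runs in one stage.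

Now H3-O9, H3-C3 and C6-O8 once more: at 75% of the stretch of the path in which the bonds change the electronic energy at B3LYP-D3(BJ)/def2-SVP in the gas phase is 30.9 kcal/mol above the minimum at the reactant end of the path, with H3-O9 at 1.02 Å (bond order 0.68), H3-C3 at 1.63 Å (0.15), C6-O8 at 2.17 Å (0.10).

The point at 75% of that stretch is not the path's end: its energy stands 22.3 kcal/mol above the minimum at the product end of the path. For the whole step the calculation gives an 8.6 kcal/mol reaction energy in electronic energy between the minima at the two ends of the path at B3LYP-D3(BJ)/def2-SVP in the gas phase.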